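The forecaster thought at once of a single ring closure, in which the three-atom unit of one molecule would add across the triple bond of the other. Let us put the structures on the board so that we all see the same thing. Partner A is `[CH2:8]=[N+:4]([O-:3])CC`, which bears O3, N4 and C8, and partner B is `[CH:5]#[C:1]C(F)(F)F`, which bears C1 and C5. The labelled reaction is `CC[N+:4](=[CH2:8])[O-:3].FC(F)(F)[C:1]#[CH:5]>>CC[N:4]1[CH2:8][CH:5]=[C:1](C(F)(F)F)[O:3]1`. As drawn, C8-C5 forms and O3-C1 forms, and the product `CCN1CC=C(C(F)(F)F)O1` carries a ring of five atoms with the ethyl group on nitrogen and the trifluoromethyl group on the ring carbon next to oxygen.

Now the reasoning that came from the structures alone. The forecaster reasoned that the trifluoromethyl group would pull electron density out of the triple bond, and that its pull would be felt above all at the terminal carbon. It reasoned that the carbon-carbon contact should therefore be the tighter of the two new contacts at the saddle point. The forecaster expected the oxygen-carbon contact to stay longer, since it thought of oxygen-to-carbon bonding as the later event and since the trifluoromethyl group would stand on that carbon. For the barrier, the forecaster argued that the electronic cost should be small, but that bringing two molecules into one would add an entropic price in free energy. On the position, the forecaster judged that a clearly exergonic reaction with unequal forming bonds should have a transition state neither early nor late, so central was its guess.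

We go on to the geometry. In the optimised saddle point the reacting atoms form a ring of five atoms, and we find C8-C5 measuring 2.21 Å at the transition state. The forecast of 2.15 Å for C8-C5 was 0.06 Å too short, which counts as a hit. On the other side of the ring the calculation gives O3-C1 measuring 2.10 Å. On that oxygen contact, the forecast of 2.35 Å for O3-C1 was 0.25 Å too long. The guess that the carbon-carbon contact would be the tighter one does not hold: O3-C1 is the shorter at the saddle point. For scale, the finished ring has C8-C5 measuring 1.51 Å at the product end of the path and O3-C1 measuring 1.36 Å. The motion across the saddle point is a single imaginary frequency of 382i cm-1, and of the stretching of the two forming bonds in the imaginary mode, C8-C5 makes up 68%.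

Next we ask how high the saddle point lies. A word on conventions: unless something else is named, an energy here is a free energy (harmonic, 1 M) at ωB97M-V/def2-TZVP on geometries from B3LYP-D3(BJ)/def2-SVP in the gas phase, and a barrier is counted from the separated molecules. The choice of functional and basis set shows in the number: the barrier in free energy (harmonic, 1 M) above the separated molecules in the gas phase, always with the saddle point and the minima on both sides as optimised at B3LYP-D3(BJ)/def2-SVP, comes to 14.6 kcal/mol at B3LYP-D3(BJ)/def2-SVP, 13.9 kcal/mol at B3LYP-D3(BJ)/6-31G(d), 20.5 kcal/mol at ωB97X-D/6-311+G(d,p), 17.1 kcal/mol at ωB97X-D/def2-SVP and 19.9 kcal/mol at ωB97M-V/def2-TZVP. We write the last entry on the board by itself, a barrier of 19.9 kcal/mol in free energy (harmonic, 1 M) above the separated molecules at ωB97M-V/def2-TZVP//B3LYP-D3(BJ)/def2-SVP in the gas phase. Set against that number, the blind forecast of 22.0 kcal/mol for the barrier in free energy (harmonic, 1 M) above the separated molecules at ωB97M-V/def2-TZVP//B3LYP-D3(BJ)/def2-SVP in the gas phase was 2.1 kcal/mol too high. The ring closure ends at a reaction energy of -39.5 kcal/mol in free energy (harmonic, 1 M) between the separate, relaxed molecules of the two sides at ωB97M-V/def2-TZVP//B3LYP-D3(BJ)/def2-SVP in the gas phase.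

What remains is how far the electrons have moved at the saddle point. For what follows, the charges are IAO charges and the bond orders are of Wiberg's kind, in the IAO basis, at B3LYP-D3(BJ)/def2-SVP. The frontier orbitals of the separate molecules come in here: the gap from the HOMO of partner A to the LUMO of partner B at B3LYP-D3(BJ)/def2-SVP, 5.8 eV, is smaller than the gap from the HOMO of partner B to the LUMO of partner A at B3LYP-D3(BJ)/def2-SVP, 8.2 eV. At the saddle point partner A has given up 0.10 e of charge at the transition state. For the two new bonds, the bond order of C8-C5 at the transition state, 0.34, and that of O3-C1, 0.30, are about the same. Measured against the product, C8-C5 has covered 32% of the way to its product bond order at the transition state, and O3-C1 has covered 27% of the way to its product bond order. The old bonds can be read at the same point, with a bond order of 1.42 for C8-N4, a bond order of 2.50 for C5-C1 and a bond order of 1.25 for N4-O3. We also note a synchronicity of 0.91 at the transition state. Averaged over the pair, the two forming bonds have made 30% of their change in bond order on average at the transition state. As to where on the path this saddle point sits, the blind forecast that the transition state would be central does not hold: this is an early transition state.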